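We start from what sits on the reacting atoms in `Cl[C:1]1=[CH:5]CC[CH:3]=[CH:8]1.COC(=O)[C:6]#[C:2]C>>COC(=O)[C:6]1=[C:2](C)[C@H:3]2CC[C@@H:5]1[C:1](Cl)=[CH:8]2`. The six-membered ring carries chlorine on C1, and C1 is flanked by C5 and C8. C5 and C3 are the two ends of the diene, each with one hydrogen and each bonded to a methylene group of the ring. On the alkyne, C6 bears the ester group and C2 bears a methyl group. The drawing asks for two new bonds, C5-C6 and C3-C2. C1-C8 rises to a double bond, C5-C1 and C8-C3 drop to single bonds, and C6-C2 goes from triple to double.

The step drawn here, read from left to right, is a Diels-Alder reaction with an alkyne as the dienophile.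

Turning an acyl group about its bond to the alkyne carbon can give more than one saddle point, and only one of them is given here, so its barrier is not shown to be the lowest; in a check of twelve reactions of ester and ketone alkynes (b3lyp-d3bj with def2-svp, three starts each, one group turned) two or three were found, the next about as high as the lowest on ten.

What would one expect from these structures alone? The forecaster reasoned that the ester group on C6 would lower the empty orbital of the alkyne and make the triple bond a reasonable partner. It reasoned that the methyl group on C2 would work against this and leave the alkyne only moderately activated. The forecaster thought alkynes should react somewhat more slowly than comparable alkenes, because the linear carbons would have to bend. The chlorine on C1 was thought to be a weak perturbation. The forecaster concluded that the barrier should lie somewhat above that of an activated alkene with this diene. For the reaction energy, the forecaster reasoned that two sigma bonds in place of two pi bonds should be strongly downhill. It expected the compact bicyclic product to give some of that back.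

Now we need a convention for the energies: unless something else is named, barriers are counted from the separated molecules and given in electronic energy, in the gas phase, at ωB97M-V/def2-TZVP//B3LYP-D3(BJ)/def2-SVP. Our first number from the calculation is a 20.4 kcal/mol barrier at ωB97M-V/def2-TZVP//B3LYP-D3(BJ)/def2-SVP in the gas phase, in electronic energy, above the separated molecules. As to the climb, the blind forecast of 24.0 kcal/mol for the barrier in electronic energy above the separated molecules at ωB97M-V/def2-TZVP//B3LYP-D3(BJ)/def2-SVP in the gas phase turned out 3.6 kcal/mol too high.

That is one way of quoting this saddle point, so let us write the others beside it on the board. Zero-point energy is the first term to bring in, and it leads to a 21.8 kcal/mol barrier at ωB97M-V/def2-TZVP//B3LYP-D3(BJ)/def2-SVP in the gas phase, in electronic energy with zero-point energy, above the separated molecules. Enthalpy comes next, with a 21.3 kcal/mol barrier at ωB97M-V/def2-TZVP//B3LYP-D3(BJ)/def2-SVP in the gas phase, in enthalpy, above the separated molecules. Moving on to free energy, we write down a 35.2 kcal/mol barrier at ωB97M-V/def2-TZVP//B3LYP-D3(BJ)/def2-SVP in the gas phase, in free energy (harmonic, 1 atm), above the separated molecules. Treating the low modes differently leaves us with a 35.9 kcal/mol barrier at ωB97M-V/def2-TZVP//B3LYP-D3(BJ)/def2-SVP in the gas phase, in free energy (low modes after Grimme, 1 atm), above the separated molecules.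

The standard state of a free energy for dissolved species is the reference concentration at which each molecule is counted, a fixed amount per litre in place of a fixed pressure. On that reference we have a 33.4 kcal/mol barrier at ωB97M-V/def2-TZVP//B3LYP-D3(BJ)/def2-SVP in the gas phase, in free energy (harmonic, 1 M), above the separated molecules. Its partner for the low modes is a 34.0 kcal/mol barrier at ωB97M-V/def2-TZVP//B3LYP-D3(BJ)/def2-SVP in the gas phase, in free energy (low modes after Grimme, 1 M), above the separated molecules.

Now we keep the geometries and change the level. One set of structures, the saddle point and the minima on both sides as optimised at B3LYP-D3(BJ)/def2-SVP, gives a barrier in electronic energy above the separated molecules in the gas phase of 14.4 kcal/mol at B3LYP-D3(BJ)/def2-SVP, 13.4 kcal/mol at B3LYP-D3(BJ)/6-31G(d), 19.0 kcal/mol at M06-2X/6-311+G(d,p), 17.8 kcal/mol at M06-2X/6-31G(d) and 20.4 kcal/mol at ωB97M-V/def2-TZVP. We take the shifts one at a time, each against the level of the geometry. To begin with, going from B3LYP-D3(BJ)/def2-SVP to B3LYP-D3(BJ)/6-31G(d)//B3LYP-D3(BJ)/def2-SVP, in electronic energy in the gas phase, moves the barrier, counted from the separated molecules, by 1.0 kcal/mol: the two values count as about the same. Then, going from B3LYP-D3(BJ)/def2-SVP to M06-2X/6-31G(d)//B3LYP-D3(BJ)/def2-SVP, in electronic energy in the gas phase, raises the barrier, counted from the separated molecules, by 3.4 kcal/mol. Last on the board, going from B3LYP-D3(BJ)/def2-SVP to M06-2X/6-311+G(d,p)//B3LYP-D3(BJ)/def2-SVP, in electronic energy in the gas phase, raises the barrier, counted from the separated molecules, by 4.6 kcal/mol.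

Where does the step lead? The path ends with a reaction energy of -49.7 kcal/mol at ωB97M-V/def2-TZVP//B3LYP-D3(BJ)/def2-SVP in the gas phase, in electronic energy, between the minima at the two ends of the path. The same path shows a reaction energy of -48.2 kcal/mol at B3LYP-D3(BJ)/def2-SVP in the gas phase, in electronic energy, between the minima at the two ends of the path. The separate molecules give a reaction energy of -55.6 kcal/mol at ωB97M-V/def2-TZVP//B3LYP-D3(BJ)/def2-SVP in the gas phase, in electronic energy, between the separate, relaxed molecules of the two sides. The blind forecast of -43.0 kcal/mol for the reaction energy in electronic energy between the separate, relaxed molecules of the two sides at ωB97M-V/def2-TZVP//B3LYP-D3(BJ)/def2-SVP in the gas phase turned out 12.6 kcal/mol too high.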